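What bonds change when this nitrone meets this alkyne, and how high is the barrier of the step?

Let us begin with the groups around the reacting atoms, as drawn: `C=CC[N+:3](=[CH2:6])[O-:8].CC[C:1]#[C:2]C>>C=CC[N:3]1[CH2:6][C:2](C)=[C:1](CC)[O:8]1`.

The step drawn here, read from left to right, is a 1,3-dipolar cycloaddition of a nitrone to an alkyne.

The nitrone, `C=CC[N+:3](=[CH2:6])[O-:8]`, has its centre at N3. That atom carries a formal positive charge and three substituents: an allyl group, the methylene carbon C6 joined by a double bond, and O8, which carries a formal negative charge. C6 bears two hydrogens. The allyl group has a carbon-carbon double bond of its own, which lies outside the reacting atoms and stays as drawn in the product.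

The alkyne, `CC[C:1]#[C:2]C`, has a triple bond between C1 and C2, and each of these carbons bears an alkyl group: C1 an ethyl group, C2 a methyl group. Neither carries a hydrogen.

The nitrone brings the three-atom chain C6, N3 and O8, and the alkyne brings the two atoms C2 and C1. Two bonds form in the same step. The new bond C6-C2 joins the methylene end of the nitrone to the carbon with the methyl group. The new bond O8-C1 joins the oxygen end to the carbon with the ethyl group. C6-N3 drops to a single bond, and C2-C1 drops to a double bond. At the saddle point, the reacting atoms C1, C2, C6, N3 and O8 form a ring of five atoms.

The product, `C=CC[N:3]1[CH2:6][C:2](C)=[C:1](CC)[O:8]1`, holds a new five-membered ring with a carbon-carbon double bond inside it, between the carbons bearing the methyl and ethyl groups, and N3, now neutral, bears the allyl group.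

Counted from the separated molecules; in this class two molecules meet at the saddle point; all at B3LYP-D3(BJ)/def2-SVP in the gas phase, the geometries and harmonic frequencies too.

Vibrations keep half a quantum each even at absolute zero: the zero-point energy; its change on the way to the saddle point goes into the barrier.

In electronic energy 9.5 kcal/mol, with zero-point energy 10.8 kcal/mol: this reaction's correction comes to +1.3 kcal/mol.

203 reactions counted for the class: a median correction of +1.1 kcal/mol, four in five between +0.8 kcal/mol and +1.4 kcal/mol.

For a further reaction of the class: its electronic barrier plus 1.1 kcal/mol, margin 0.3 kcal/mol: enough in at least four of five counted reactions.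

9.5 kcal/mol plus 1.1 kcal/mol makes 10.6 kcal/mol; computed: 10.8 kcal/mol; the gap, 0.2 kcal/mol, lies inside the margin.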